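`CC1CCC[C:4](=[O+:2][O-:8])CCC1`

How does the oxygen end of this ring compound close onto its carbon, and how high is the climb on the way there?

Let us take the bonds that have to be made and broken, and keep to the atom labels. One bond is made: C4-O8 forms. Nothing is drawn as breaking outright, yet the link between C4 and O2 changes too: C4-O2 drops to a single bond. Here is the reaction as drawn, with those labels on the atoms: `CC1CCC[C:4](=[O+:2][O-:8])CCC1>>CC1CCC[C:4]2(CCC1)[O:2][O:8]2`. The step drawn here, read from left to right, is a closure of a carbonyl oxide to a dioxirane.

Read the left side with care. The reactant has an eight-membered carbon ring, and a methyl group hangs on one ring carbon. Three ring methylene groups lie on each side between that carbon and the ring carbon that bears the oxygens. C4 carries a chain of two oxygens: a double bond goes to O2, and O2 is joined to O8, which has no other partner. On the right side the eight-membered ring is still there, and a three-membered ring of one carbon and two oxygens now shares one atom with it. C4 is that shared atom, and O2 and O8 stay bonded to each other. So the new ring closes through C4-O8.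

Those are the structures; the rest has to come from the calculation. Along the path the bonds change in one stage. One convention for the heights: unless the sentence names something else, read every energy as electronic energy at B3LYP-D3(BJ)/def2-SVP in the gas phase and every barrier as measured from the minimum at the reactant end of the path.

How high is the barrier on the way from the reactant? The calculation finds a 27.5 kcal/mol barrier above the minimum at the reactant end of the path, in electronic energy at B3LYP-D3(BJ)/def2-SVP in the gas phase. Beside it stands a 24.1 kcal/mol barrier above the minimum at the reactant end of the path, in electronic energy at ωB97M-V/def2-TZVP//B3LYP-D3(BJ)/def2-SVP in the gas phase.

Where on the path does the transition state lie? The transition state comes at 4% of the stretch of the path in which the bonds change.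

For the bonds, a second convention: charges are IAO charges and bond orders are Wiberg bond orders in the IAO basis.

How far has C4-O8 come at the transition state? At the transition state the forming bond stands at 9% of its change in bond order; under 40% counts as early and over 60% as late, so it is early; the per cent of the stretch measures something else, the place on the way.

Now walk on along the path and look at C4-O8: at 28% of the stretch of the path in which the bonds change, the electronic energy at B3LYP-D3(BJ)/def2-SVP in the gas phase is 24.7 kcal/mol above the minimum at the reactant end of the path, with C4-O8 at 1.92 Å (bond order 0.53).

At which place in the stretch does C4-O8 reach the midpoint of its change? C4-O8 has made half of its change by 39% of the stretch of the path in which the bonds change.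

Then look at C4-O8 again: at 97% of the stretch of the path in which the bonds change, the electronic energy at B3LYP-D3(BJ)/def2-SVP in the gas phase is 3.6 kcal/mol below the minimum at the reactant end of the path, with C4-O8 at 1.51 Å (bond order 0.88).

The point at 97% of that stretch is not the path's end: its energy stands 13.0 kcal/mol above the minimum at the product end of the path. The calculation gives a reaction energy that comes to -16.6 kcal/mol between the minima at the two ends of the path, in electronic energy at B3LYP-D3(BJ)/def2-SVP in the gas phase.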